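The forecaster could see the structures of both sides of the step, and it could see no calculated number. Drawn out, the step is `c1(Oc2c(-[c:7]3[cH:2][cH:6]nn3C)cc(cc2)F)c(cc(c(F)c1)S(Nc1sncn1)(=O)=O)Cl.[CH3:1]>>c1(cc([C:7]2[C@H:2]([CH:6]=NN2C)[CH3:1])c(Oc2c(Cl)cc(S(=O)(Nc3sncn3)=O)c(c2)F)cc1)F`. In kind, the step is an attack of a small carbon radical on a ring carbon of a five-membered aromatic ring. The ring of the substrate holds two adjacent nitrogens, one of them bearing a methyl group. C7 bears the aryl group, and C2 carries a hydrogen. In the product C2 carries the new methyl group as well, and C2-C1 is the new bond. What has to be known here? Two things: how high the barrier is, and how far apart C2 and C1 stand at the transition state.

The forecaster reasoned that the closest comparison was methyl addition to a benzene ring. It reasoned that this ring was less aromatic than benzene. It expected less stabilisation to be lost at the saddle point. The developing radical at C7 should draw on the lone pair of the neighbouring nitrogen. The forecaster judged that the aryl ring on C7 would help only partly. Against this, C2 should be the electron-rich position, and the weakly nucleophilic methyl radical should gain minimal polar help. The forecaster concluded that the barrier should sit slightly below the benzene comparison. The forecaster expected an early transition state with the forming bond staying long.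

Any energy needs its terms, and here the scale is gas-phase electronic energy, from the separate molecules. The origin of the energies and coordinates is a neural network potential named OrbMol v2. What does the whole step release or cost? The computation gives a reaction energy of -17.2 kcal/mol between the separated, relaxed molecules of the two sides. And how high is the barrier? This step has a barrier that comes to 10.6 kcal/mol. The blind forecast of 8.0 kcal/mol for the barrier turned out 2.6 kcal/mol too low. The path started from one initial conformer.

What happens to the ring around C2? The reactant has C2-C7 of length 1.38 Å at the path's start and a C6-C2 distance of 1.40 Å at the reactant end. At the saddle point the ring shows C2-C7 measuring 1.41 Å at the transition state and a C6-C2 distance of 1.43 Å in the transition structure. The product has C2-C7 measuring 1.51 Å at the path's product end and a C6-C2 distance of 1.50 Å at the product end of the path.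

That leaves the new bond, the second of the two questions. The optimised product has C2-C1 at 1.54 Å at the path's product end. The saddle point shows a C2-C1 distance of 2.14 Å in the transition structure. The guess of 2.29 Å for C2-C1 came out 0.15 Å too long. The potential imitates ωB97M-V/def2-TZVPD. To agree with DFT on steps of this kind, the energy of the separated reactants was raised by four tenths of a kcal/mol.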